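`C[Si](C)(C)[C:10](C)=[CH2:2].FC(F)(F)[C:3](=[O:6])[O:1][OH:5]>>C[Si](C)(C)[C@:10]1(C)[CH2:2][O:5]1.FC(F)(F)[C:3]([OH:6])=[O:1]`

`C[Si](C)(C)[C:10](C)=[CH2:2].C[C:3](=[O:6])[O:1][OH:5]>>C[Si](C)(C)[C@@:10]1(C)[CH2:2][O:5]1.C[C:3]([OH:6])=[O:1]`

One class holds both reactions shown: taken from left to right as drawn, either one is an epoxidation of an alkene by a peracid (the Prilezhaev reaction).

One group on C3 is all that separates the two reactions: the trifluoromethyl member has a trifluoromethyl group there, the methyl member a methyl group. The epoxides are drawn as mirror images, but the hand is arbitrary, as both enantiomers form in each reaction. On the left-hand side of both stands the same alkene, with a methylene end at C2 and, at C10, a methyl group and a trimethylsilyl group. Beside it stands the peracid, in which C3 carries a double bond to O6 and a single bond to O1, and O1 is joined through O5 to H5. The right-hand side holds two molecules. One is an epoxide, a three-membered ring of two carbons and one oxygen. The other is a carboxylic acid. In both members, C2-O5 and C10-O5 form, closing the ring around O5, and H5-O6 forms, giving the acid its hydroxyl group. O5-O1 breaks, and O5-H5 breaks. C2-C10 drops to a single bond, O1-C3 rises to a double bond, and C3-O6 drops to a single bond. The changed group is bonded directly to C3 on both sides, and C3 is itself an atom whose bonds change, those to O1 and O6. On the left, O1 stands between C3 and O5. On the right, the group belongs to the acid, and the epoxide does not carry it.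

Reactants and products keep the structures optimised at B3LYP-D3(BJ)/def2-SVP, at whichever level their energy is computed; lower means further towards the negative; at 1.0 kcal/mol or less apart, two reaction energies are too close to call; one definition serves both members: right-hand side less left-hand side, taken between the separate, relaxed molecules of the two sides; the reaction energies compared are electronic ones, for the gas phase.

At B3LYP-D3(BJ)/def2-SVP, -50.7 kcal/mol is computed as the reaction energy of the trifluoromethyl member, -47.1 kcal/mol as that of the methyl member; the trifluoromethyl member's reaction energy is the lower of the two, by 3.6 kcal/mol.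

Taken at B3LYP-D3(BJ)/def2-TZVP, the reaction energy is -47.6 kcal/mol in the trifluoromethyl member's case and -44.2 kcal/mol in the methyl member's, so that the trifluoromethyl member lies 3.4 kcal/mol lower.

Run the methyl member's reaction forwards and the trifluoromethyl member's backwards, on paper: the energy of that exchange is the methyl member's reaction energy less the trifluoromethyl member's.

The shifts from B3LYP-D3(BJ)/def2-SVP to B3LYP-D3(BJ)/def2-TZVP are +3.1 kcal/mol (the trifluoromethyl member) and +2.9 kcal/mol (the methyl member); the difference was +3.6 kcal/mol and becomes +3.4 kcal/mol: a change of 0.2 kcal/mol.

For this class the count runs over 756 pairs, which draw on 492 reactions: this change of level shifts a reaction energy by 2.8 kcal/mol and the difference within a pair by 0.2 kcal/mol, median sizes; in eight pairs out of ten the difference changes by at most 0.5 kcal/mol; of 418 pairs with a lower member at B3LYP-D3(BJ)/def2-SVP, that member is still the lower at B3LYP-D3(BJ)/def2-TZVP in 401, the other one in none, and the call is too close in 17; this pair is one of the pairs counted for the class.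

If a further pair from the class is to be judged, the difference at B3LYP-D3(BJ)/def2-TZVP can be put equal to the one at B3LYP-D3(BJ)/def2-SVP, a rule that is off by 0.5 kcal/mol or less eight times out of ten; the lower member stays the lower in 401 of 418 pairs that can be ranked; for a single reaction energy the median shift is 2.8 kcal/mol: at least twice a difference's 0.2 kcal/mol; the 0.5 kcal/mol reflects how the differences scatter, not how accurate either level is.

For this pair the rule is off by 0.2 kcal/mol, a miss within the 0.5 kcal/mol that covers eight pairs in ten; and the trifluoromethyl member keeps the lower reaction energy from B3LYP-D3(BJ)/def2-SVP to B3LYP-D3(BJ)/def2-TZVP.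

How often such an estimate holds was counted on some computed cases of the class; for further cases it may hold less often.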